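At the reactant end of the path no bond has started to change, and the atoms belong to two separate molecules, written here with the reacting atoms labelled: `Clc1ccccc1C[C:4]#[CH:8].C[S:2][OH:3]>>C[S@:2]([C:4](Cc1ccccc1Cl)=[CH2:8])=[O:3]`. On the left stands a terminal alkyne. C4 and C8 are joined by a triple bond, C8 carries a hydrogen, and C4 carries a methylene group that links it to a benzene ring with a chlorine atom on the neighbouring ring carbon. Its partner is a sulfenic acid, in which S2 bears a methyl group and O3, and O3 bears H3. As drawn, from left to right, this step is a syn addition of a sulfenic acid to an alkyne over five centres, giving the vinyl sulfoxide.

Setting the two sides of the drawing against each other gives the account of the bonds. H3 moves from O3 to C8, and S2 becomes attached to C4. Two bonds form, C8-H3 and C4-S2, and one breaks, O3-H3. C8-C4 is drawn triple on the left and double on the right, and S2-O3 single on the left and double on the right. On the right, S2 carries the methyl group, O3 and C4; C4 carries S2, the methylene group and C8; and C8 carries two hydrogens, the former H3 among them. S2 and O3 stay joined throughout the drawing.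

To follow these changes in numbers, two conventions are needed. In what comes next, energies are given in electronic energy at B3LYP-D3(BJ)/def2-SVP in the gas phase, unless something else is named, and a barrier is counted from the complex of the two partners. Likewise, charges are IAO charges and bond orders are Wiberg bond orders in the IAO basis.

The atoms to look at are H3 and S2, each with its neighbours. 3% into the stretch of the path in which the bonds change, the electronic energy at B3LYP-D3(BJ)/def2-SVP in the gas phase stands at 5.1 kcal/mol above the complex of the two partners; C8-H3 is 1.88 Å long (bond order 0.07), C4-S2 is 2.80 Å long (0.07), O3-H3 is 0.99 Å long (0.79).

Where does the transition state lie? 51% of the stretch of the path in which the bonds change lies before the transition state. Early or late is judged here by the bond orders: on average the three forming and breaking bonds have come 40% of their way at the transition state (early under 40%, late over 60%), which makes it central; the place on the way, in per cent of the stretch, is a second measure. The transition state is reached over a barrier of 14.0 kcal/mol above the complex of the two partners, in electronic energy at B3LYP-D3(BJ)/def2-SVP in the gas phase. The same saddle point carries a barrier of 17.6 kcal/mol above the complex of the two partners, in electronic energy at ωB97M-V/def2-TZVP//B3LYP-D3(BJ)/def2-SVP in the gas phase.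

Do O3-H3 and C8-H3, the two bonds to H3, change together or one after the other? Along the path O3-H3 and C8-H3 change together. O3-H3 and C8-H3 are about equally far along at the transition state.

At what point of the stretch is each of the three bonds half changed? C8-H3 is half changed at 54% of the stretch of the path in which the bonds change, C4-S2 is half changed at 53% of that stretch, and O3-H3 is half changed at 54% of that stretch.

Past the transition state, the atoms to look at are again H3 and S2. 73% into the stretch of the path in which the bonds change, the electronic energy at B3LYP-D3(BJ)/def2-SVP in the gas phase stands at 1.6 kcal/mol above the complex of the two partners; C8-H3 is 1.12 Å long (bond order 0.80), C4-S2 is 2.24 Å long (0.63), O3-H3 is 1.66 Å long (0.12).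

From the point at 73% of that stretch the energy has 19.3 kcal/mol yet to fall to the minimum at the product end of the path. The step has a reaction energy of -17.7 kcal/mol between the minima at the two ends of the path, in electronic energy at B3LYP-D3(BJ)/def2-SVP in the gas phase.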